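The forecaster thought of a formal cheletropic extrusion at first sight of the structures. I start there and read the ring myself. `COc1ccccc1[C:1]1=[CH:3][CH2:5][C:9](=[O:6])[CH2:2]1` is a ring of five atoms: C1, C3, C5, C9 and C2, in that order around it. C9 is the carbonyl carbon and carries O6. C5 and C2 are the two methylene carbons joined to C9. C1 carries the methoxyphenyl group and is doubly bonded to C3.

The products are `[CH2:5]=[CH:3][C:1](=[CH2:2])c1ccccc1OC` and carbon monoxide. I commit to the bookkeeping now. C5-C9 breaks. C2-C9 breaks. C9 departs with O6, and C9-O6 ends as the triple bond of carbon monoxide. The chain that stays runs C2, C1, C3, C5. C3-C1 drops to a single bond. C5-C3 rises to a double bond. C1-C2 rises to a double bond.

The two breaking bonds sit in different surroundings, and I want to know what a reader of the drawing makes of that. Which of them gives way more easily? The forecaster reasoned that C2-C9 should be that bond. It reasoned that stretching C2-C9 would open an allyl-type radical over C2, C1 and C3. It thought the methoxyphenyl group on C1 would stabilise that radical further, which is probably mistaken, since C1 is the middle carbon of that allyl unit, where the singly occupied orbital has a node. It judged that cleavage of C5-C9 would leave an unstabilised radical at C5, and that this bond would therefore resist, but its premise was mistaken: a radical at C5 would be allylic too, and conjugated with the methoxyphenyl group. It thought the acyl radical character at C9 would then collapse by loss of C5-C9. The forecaster pictured C2-C9 as long at the saddle point. It expected C5-C9 to be stretched only modestly there. It concluded that the transition state should be central, with one bond largely gone and the other barely perturbed.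

Now the cost. The forecaster reasoned that the step would have to pay for two strong single bonds. It thought the return would be only diene conjugation and one very stable small molecule. It mistakenly assumed that no fully concerted allowed pathway would be open, though concerted cheletropic loss of carbon monoxide from such a ring is thermally allowed. On that assumption it expected a barrier above that of a simple allowed extrusion.

I write that down and open the calculation. Energies come first. Unless something else is named, an energy here is an electronic energy at ωB97M-V/def2-TZVP on geometries from B3LYP-D3(BJ)/def2-SVP in the gas phase, and a barrier is counted from the reactant at its lowest located minimum. The overall step carries a reaction energy in electronic energy between the separate, relaxed molecules of the two sides at ωB97M-V/def2-TZVP//B3LYP-D3(BJ)/def2-SVP in the gas phase that comes to 26.2 kcal/mol. The climb to the saddle point comes out as a 56.2 kcal/mol barrier in electronic energy above the reactant at its lowest located minimum at ωB97M-V/def2-TZVP//B3LYP-D3(BJ)/def2-SVP in the gas phase. The blind forecast of 62.0 kcal/mol for the barrier in electronic energy above the reactant at its lowest located minimum at ωB97M-V/def2-TZVP//B3LYP-D3(BJ)/def2-SVP in the gas phase came out 5.8 kcal/mol too high.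

On to the geometry. The path has a single stage. I go to its one saddle point and take the bonds one at a time.

The C5 side comes up next. The optimised structures have C5-C9 measuring 1.54 Å at the reactant end of the path and C5-C9 measuring 2.23 Å at the transition state. The forecast of 1.65 Å for C5-C9 came out 0.58 Å too short.

I cross the ring to the C2 side. Here the computed path opens with C2-C9 measuring 1.53 Å at the reactant end of the path and arrives at C2-C9 measuring 2.04 Å at the transition state. The forecast of 2.25 Å for C2-C9 came out 0.21 Å too long.

Distances are settled, and I move on to the electrons. By bond order is meant the Wiberg bond order in the IAO basis, by charge the IAO charge, at B3LYP-D3(BJ)/def2-SVP. At the saddle point the two breaking bonds show a bond order of 0.35 for C5-C9 at the transition state and a bond order of 0.46 for C2-C9. Around the chain the same structure shows a bond order of 1.48 for C5-C3, a bond order of 1.36 for C1-C2 and a bond order of 1.37 for C3-C1. The carbonyl end shows a bond order of 2.25 for C9-O6.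

Charges next, each atom beside itself. The reactant has a charge of 0.39 e on C9 at the reactant end of the path, and the saddle point has a charge of 0.21 e on C9 at the transition state. The two methylene carbons I take in turn. The reactant has a charge of -0.30 e on C5 at the reactant end of the path, and the saddle point has a charge of -0.28 e on C5 at the transition state. The reactant also has a charge of -0.30 e on C2 at the reactant end of the path, and the saddle point has a charge of -0.25 e on C2 at the transition state.

How far have the breaking bonds come? C5-C9 has covered 63% of the way to its product bond order. C2-C9 has covered 53% of the way to its product bond order. The two breaking bonds have made 58% of their change in bond order on average. The saddle point carries a synchronicity of 0.91 at the transition state.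

One item is left on my list: the position of the transition state. The blind forecast that the transition state would be central holds: the saddle point is central.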